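`COC[C:8]1([N+:1](=[O:3])[O-:5])CCC[CH2:4]1`

Bonds to track: H4-O5 forms, H4-C4 breaks, C8-N1 breaks. The step as drawn: `COC[C:8]1([N+:1](=[O:3])[O-:5])CCC[CH2:4]1>>COC[C:8]1=[CH:4]CCC1.[N:1](=[O:3])[OH:5]`. As drawn, from left to right, this step is a five-centre loss of nitrous acid from a nitroalkane.

Reading the reactant `COC[C:8]1([N+:1](=[O:3])[O-:5])CCC[CH2:4]1`: the ring has five carbons. C8 is a ring carbon with no hydrogen on it. It carries the methoxymethyl group and the nitro group, whose nitrogen is N1. C4 is the ring neighbour of C8, a methylene carbon, and H4 is one of its two hydrogens. The other three ring carbons are methylene carbons too, and nothing is drawn happening at them. The methoxymethyl group is a bystander in the drawing: none of its atoms has a label. N1 has O3 as a double-bonded oxygen and O5 as a single-bonded one. N1 carries the positive formal charge and O5 the negative one. Read along the bonds, H4, C4, C8, N1 and O5 make a chain of five atoms, and the new bond H4-O5 joins its two ends.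

On the other side stand `COC[C:8]1=[CH:4]CCC1` and `[O:3]=[N:1][OH:5]`. In the ring product, C4-C8 rises to a double bond inside the same five-membered ring, and C4 keeps one hydrogen. In the nitrous acid, N1 has O3 doubly bonded, O5 carries the former H4, and both formal charges are gone.

Bookkeeping, atom by atom: C8 gives up N1 and gains a second bond to C4. C4 gives up H4 and gains that same second bond. O5 takes on H4. Every atom of the reactant ends up in one of the two products, and nothing is added from outside.

Conventions for these notes: unless something else is named, an energy here is an electronic energy at B3LYP-D3(BJ)/def2-SVP in the gas phase and a barrier is counted from the minimum at the reactant end of the path. Also, the bond orders are of Wiberg's kind, in the IAO basis.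

On the climb, the bonds to look at are C8-N1, H4-C4 and H4-O5. The calculation has it that at 23% of the stretch of the path in which the bonds change, the electronic energy at B3LYP-D3(BJ)/def2-SVP in the gas phase is 15.2 kcal/mol above the minimum at the reactant end of the path, with H4-O5 at 2.01 Å (bond order 0.03), H4-C4 at 1.10 Å (0.90), C8-N1 at 1.90 Å (0.60).

Where does the transition state lie? The transition state lies at 81% of the stretch of the path in which the bonds change. How high does the path go there? Its top is a barrier of 40.9 kcal/mol at B3LYP-D3(BJ)/def2-SVP in the gas phase, in electronic energy, above the minimum at the reactant end of the path, and beside it stands a barrier of 43.9 kcal/mol at ωB97M-V/def2-TZVP//B3LYP-D3(BJ)/def2-SVP in the gas phase, in electronic energy, above the minimum at the reactant end of the path. How far have the bonds come at that point? Judged by how far the bond changes have come at the transition state, 63% on average (under 40% early, over 60% late), the transition state is late; the per cent of the stretch says where it lies on the way, which is another measure. The path has a single stage.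

The bonds to look at again are H4-O5, H4-C4 and C8-N1. In the calculation, at 100% of the stretch of the path in which the bonds change, the electronic energy at B3LYP-D3(BJ)/def2-SVP in the gas phase is 30.6 kcal/mol above the minimum at the reactant end of the path, with H4-O5 at 1.00 Å (bond order 0.73), H4-C4 at 1.78 Å (0.09), C8-N1 at 2.36 Å (0.05). At 100% of that stretch the path is not yet at its end: the energy there lies 17.4 kcal/mol above the minimum at the product end of the path. The calculation gives a reaction energy of 13.2 kcal/mol at B3LYP-D3(BJ)/def2-SVP in the gas phase, in electronic energy, between the minima at the two ends of the path.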